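`O=[N+]([O-])[C:1]1=[CH:9][C@H:6]2O[C@@H:2]1[CH:7]=[CH:4]2>>O=[N+]([O-])[C:1]#[CH:9].o1[cH:6][cH:4][cH:7][cH:2]1`

`F[C:1]1=[CH:9][C@H:6]2O[C@@H:2]1[CH:7]=[CH:4]2>>F[C:1]#[CH:9].o1[cH:6][cH:4][cH:7][cH:2]1`

Taken from left to right as drawn, the one reaction is a retro-Diels-Alder loss of an alkyne from a 7-oxanorbornadiene to a furan and so is the other.

The nitro member and the fluoro member share one framework: on the left-hand side stands a single bicyclic molecule, whose bridgehead carbons C2 and C6 are linked by the ring oxygen, by the two-carbon bridge of C1 and C9, and by the two-carbon bridge of C7 and C4. On the right-hand side of each stand two separate molecules, furan and a substituted alkyne. Each carbon bridge holds a double bond on the left-hand side. The furan ring is made of the oxygen with C2, C7, C4 and C6; the alkyne is made of C1 and C9. Two bonds are gone on the right-hand side: C6-C9 and C2-C1 break. C1-C9 rises to a triple bond, C6-C4 and C7-C2 each rise to a double bond, and C4-C7 drops to a single bond. The one group that is changed is the substituent on C1: the nitro member carries a nitro group, bonded through its nitrogen, and the fluoro member a fluorine atom. On the left-hand side this group sits directly on an atom whose bonds change, next to C2 and C9. On the right-hand side it stays on C1, at one end of the alkyne, and the furan is the same in both members.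

For both members the reaction energy is taken between the separate, relaxed molecules of the two sides, right-hand side less left-hand side; reactants and products keep their gas-phase structures, and the solvent model is applied to these in a single-point calculation; two reaction energies within 1.0 kcal/mol of each other are too close to call; otherwise the more negative one is named as the lower; only the medium changes; the reaction energies stay electronic and at B3LYP-D3(BJ)/def2-SVP. In the gas phase the nitro member shows a reaction energy of 28.7 kcal/mol, the fluoro member one of 23.4 kcal/mol; the difference comes to 5.3 kcal/mol, and the lower value belongs to the fluoro member. In a conductor-like polarizable continuum model of toluene, 29.0 kcal/mol is computed as the reaction energy of the nitro member, 23.7 kcal/mol as that of the fluoro member; the two differ by 5.3 kcal/mol, with the fluoro member the lower. On paper, the fluoro member's reaction forwards and the nitro member's backwards add up to an exchange, whose energy is the fluoro member's reaction energy less the nitro member's. As the medium changes, the nitro member's reaction energy shifts by +0.3 kcal/mol, the fluoro member's by +0.3 kcal/mol; the difference is -5.3 kcal/mol both times: unchanged to the tenth. For 202 pairs from 157 reactions of the class, the median shift of a reaction energy is 0.6 kcal/mol in size, the median change of a difference 0.2 kcal/mol; eight in ten differences change by 0.4 kcal/mol or less; for the 108 pairs that can be ranked in the gas phase, the ranking in the conductor-like model of toluene is the same in 101, reversed in none and too close to call in 7; this pair was itself counted. For one more pair from the class, take the difference in the conductor-like model of toluene to be its value in the gas phase: within 0.4 kcal/mol of that value eight times out of ten; of the 108 ranked pairs the ranking survives in 101; single reaction energies are shifted at least twice as much, 0.6 kcal/mol against 0.2 kcal/mol in the median; the accuracy of the continuum model is not what these counts test. The rule holds exactly here: the difference is the same to the tenth at both settings; the fluoro member stays the lower member, in the gas phase and in the conductor-like model of toluene.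

How often such an estimate holds was counted on some computed cases of the class; for further cases it may hold less often.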